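In `CC(=O)[N-:1][N+:9](C)=[CH2:4].C[Se][CH:3]=[CH2:2]>>C[Se][C@@H:3]1[N:1](C(C)=O)[N:9](C)[CH2:4][CH2:2]1`, an acetyl group sits on N1 and a methyl group on the neighbouring N9, and C4 is a methylene end joined to N9 by a double bond. As drawn, N1 carries a formal negative charge and N9 a formal positive charge, so this partner is neutral overall, with separated charges on the chain N1, N9, C4. The other partner is a vinyl selenide: C3 carries a selenium atom, which in turn bears a methyl group, and C2 is the terminal methylene, joined to C3 by a carbon-carbon double bond. The product shows which ends meet: the methylene carbon C4 joins the methylene carbon C2, and N1, with its acetyl group, joins C3, with its selenium group. Two bonds form in this step, and no bond breaks as drawn, so every atom of both partners reappears in the product. The carbon-nitrogen double bond and the carbon-carbon double bond are both used up in the same step. The product is a saturated five-membered ring with two adjacent nitrogen atoms. Going round it from C3, the path runs through N1, N9, C4 and C2 and back to C3. The acetyl group stays on N1, the methyl group stays on N9, and the selenium group stays on C3, where it is now a substituent of the ring. The product is drawn without formal charges, and N1 and N9 each have three single bonds. C3 has become a stereocentre, bearing hydrogen, selenium, N1 and C2, and the product is drawn as one of its two mirror forms.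

No structure was relaxed in a solvent: each number there rests on single points at the gas-phase geometries and is set against the gas phase; energies are electronic, at B3LYP-D3(BJ)/def2-SVP, the barrier counted from the complex of the two partners; 0.5 kcal/mol or less counts as about the same. The calculation gives the exo transition state of this step a barrier of 10.5 kcal/mol in the gas phase. Acetonitrile lowers the barrier by 1.3 kcal/mol in the conductor-like model and lowers it by 2.2 kcal/mol in SMD. Toluene lowers the barrier by 0.7 kcal/mol in the conductor-like model and lowers it by 1.1 kcal/mol in SMD. In the conductor-like model the barrier comes out 0.6 kcal/mol lower in acetonitrile than in toluene. The charges are IAO charges. The labelled atoms are N1 and N9, the methylene carbon C4 on N9, and the two vinyl carbons C2 and C3; at these atoms C4-C2 forms, N1-C3 forms, C4-N9 drops to a single bond and C2-C3 drops to a single bond. The labelled atoms bear 0.22 e less charge, whatever its sign, at the transition state than at the reactant end of the path. Of every 100 steps computed alike whose labelled atoms bear over 0.10 e less charge, signs aside, at the transition state, acetonitrile in the conductor-like model lowers the barrier in 31, leaves it about the same in 36 and raises it in 33: this step is one of the 31 with the lower barrier; in SMD acetonitrile lowers this step's barrier.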